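Notes on the nitrile imine pair, to reread later. The methylthio member as drawn: `CC[C:5]#[N+:8][N-:9]C.CS[C:3]#[CH:6]>>CC[c:5]1[n:8][n:9](C)[c:3](SC)[cH:6]1`. The hydroxymethyl member as drawn: `CC[C:5]#[N+:8][N-:9]C.OC[C:3]#[CH:6]>>CC[c:5]1[n:8][n:9](C)[c:3](CO)[cH:6]1`. The dipole `CC[C:5]#[N+:8][N-:9]C` is the same in both, with an ethyl group on C5 and a methyl group on N9. C6 is the terminal alkyne carbon and carries hydrogen in both. Two bonds form, C5-C6 and N9-C3, and the product is a five-membered ring, a pyrazole such as `CC[c:5]1[cH:6][c:3](SC)[n:9](C)[n:8]1`. C5-N8 and C6-C3 are drawn triple at the start and stand in that ring at the end.

The one change sits on C3, an atom that gains a bond. In the methylthio member sulfur is bonded directly to C3. In the hydroxymethyl member a methylene carbon stands between C3 and the oxygen.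

From the structures alone, the hydroxymethyl group should act by weak induction and nothing stronger. That alkyne would then behave much like a plain alkyl alkyne. The forecaster reasoned that sulfur on C3 would conjugate its lone pair with the triple bond and polarize it. That should pile electron density onto C6 and leave C3 as the carbon able to bear positive character. The forecaster pictured C5 as the electrophilic end of the dipole meeting the enriched C6. N9 would then close onto C3, with any cationic character spreading onto sulfur. The forecaster thought the soft, polarizable sulfur would also help the partly formed bonds. It judged that conjugation lost in the reactant would count for less than that help. The forecaster expected the methylthio member to have the lower barrier, and it guessed a definite gap between the two.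

The level is ωB97M-V/def2-TZVP//B3LYP-D3(BJ)/def2-SVP in the gas phase, the energies are given in electronic energy and a barrier is counted from the separated molecules, unless something else is named. The blind forecast that the methylthio member would have the lower barrier does not hold: the barrier in electronic energy above the separated molecules at ωB97M-V/def2-TZVP//B3LYP-D3(BJ)/def2-SVP in the gas phase for the hydroxymethyl member, 2.5 kcal/mol, is lower than that for the methylthio member, 4.7 kcal/mol. On the size of the gap, the blind forecast of 2.0 kcal/mol for the gap by which the methylthio member would lie below the other, both barriers taken in electronic energy above the separated molecules at ωB97M-V/def2-TZVP//B3LYP-D3(BJ)/def2-SVP in the gas phase, came out 4.2 kcal/mol too large. Going from one member to the other, the barrier in electronic energy above the separated molecules at ωB97M-V/def2-TZVP//B3LYP-D3(BJ)/def2-SVP in the gas phase of the methylthio member lies 2.2 kcal/mol above that of the hydroxymethyl member.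

Now the two transition states. The group stands on C3. The bond to ask about is N9-C3, and then C5-C6 at the other alkyne carbon. Bond orders are Wiberg bond orders in the IAO basis, at B3LYP-D3(BJ)/def2-SVP. Bond by bond, the two members are about the same in the mean share of their change in bond order that the two forming bonds have made, the share of its change in bond order that C5-C6 has made, the share of its change in bond order that N9-C3 has made and the synchronicity, all at the transition state. For the place on the path, the transition state is early in both members.

Where does each step end? For the two pyrazoles, the reaction energy in electronic energy between the separate, relaxed molecules of the two sides at ωB97M-V/def2-TZVP//B3LYP-D3(BJ)/def2-SVP in the gas phase for the methylthio member, -113.0 kcal/mol, is higher than that for the hydroxymethyl member, -115.4 kcal/mol. Back at the level of the geometries, the barrier in electronic energy above the separated molecules at B3LYP-D3(BJ)/def2-SVP in the gas phase for the hydroxymethyl member, -3.3 kcal/mol, is lower than that for the methylthio member, 1.0 kcal/mol.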